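`C[N+:2](C)([CH2:3][CH3:7])[CH-:5][c:6]1ccccc1F`

A: Two methyl groups sit on N2, which carries the formal positive charge. N2 also holds an ethyl group through C3 and the ylide carbon C5, with its formal negative charge. C5 carries one hydrogen and a phenyl ring bonded through C6, and that ring has fluorine on the carbon next to C6. The step as drawn is `C[N+:2](C)([CH2:3][CH3:7])[CH-:5][c:6]1ccccc1F>>[CH2:7]=[CH2:3].C[N:2](C)[CH2:5][c:6]1ccccc1F`.

B: Trace the reacting atoms for me.

A: C5 is bonded to N2, N2 to C3, C3 to C7, and C7 holds H7.

B: Which bonds have to change?

A: H7 goes from C7 to C5. H7-C5 forms, H7-C7 breaks, and C3-N2 breaks. C7-C3 rises to a double bond. On the right of the arrow stand the alkene `[CH2:7]=[CH2:3]` and the amine `C[N:2](C)[CH2:5][c:6]1ccccc1F`, in which N2 keeps its two methyl groups and C5 holds the former H7.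

A: The step drawn here, read from left to right, is an alpha',beta elimination of a free ammonium ylide over five centres, the ylide carbon taking the beta hydrogen, giving an alkene and a tertiary amine.

B: What do the numbers in this discussion refer to?

A: The level is B3LYP-D3(BJ)/def2-SVP in the gas phase and the energies are given in electronic energy, unless something else is named; a barrier is counted from the minimum at the reactant end of the path. Also, by bond order is meant the Wiberg bond order in the IAO basis.

B: Then start with H7 and with C3-N2. Where do they stand?

A: In the calculation, at 2% of the stretch of the path in which the bonds change the electronic energy at B3LYP-D3(BJ)/def2-SVP in the gas phase is 3.9 kcal/mol above the minimum at the reactant end of the path, with H7-C5 at 2.21 Å (bond order 0.04), H7-C7 at 1.11 Å (0.90), C3-N2 at 1.63 Å (0.82).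

B: And do the bonds change together or one after the other?

A: Along the path C3-N2 changes before H7-C5, and along the path C3-N2 changes before H7-C7. Along the path H7-C7 and H7-C5 change together. For C3-N2, C3-N2 reaches half of its change at 36% of the stretch of the path in which the bonds change. On the hydrogen's side, H7-C5 reaches half of its change at 63% of that stretch, and H7-C7 reaches half of its change at 62% of that stretch. The path has a single stage.

B: Where does the transition state lie?

A: The transition state lies at 55% of the stretch of the path in which the bonds change, and judged by how far the bond changes have come, the transition state is early.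

B: At that saddle point, which has moved further, C3-N2 or H7-C5?

A: C3-N2 is further along than H7-C5 at the transition state. Also, at the transition state, H7-C7 and H7-C5 are about equally far along.

B: How high is the barrier?

A: The step has a 9.2 kcal/mol barrier in electronic energy above the minimum at the reactant end of the path at B3LYP-D3(BJ)/def2-SVP in the gas phase. Beside it stands a 19.1 kcal/mol barrier in electronic energy above the minimum at the reactant end of the path at ωB97M-V/def2-TZVP//B3LYP-D3(BJ)/def2-SVP in the gas phase.

B: What are the distances from H7 to C5 and to C7 at the top, and what is left of C3-N2?

A: At 55% of the stretch of the path in which the bonds change the electronic energy at B3LYP-D3(BJ)/def2-SVP in the gas phase is 9.2 kcal/mol above the minimum at the reactant end of the path, with H7-C5 at 1.68 Å (bond order 0.24), H7-C7 at 1.22 Å (0.68), C3-N2 at 2.24 Å (0.32). At 55% of that stretch the path is not yet at its end: the energy there lies 39.8 kcal/mol above the minimum at the product end of the path. The step has a -30.6 kcal/mol reaction energy in electronic energy between the minima at the two ends of the path at B3LYP-D3(BJ)/def2-SVP in the gas phase.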